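What does the ring of `CC(=O)c1ccc([C:7]2=[CH:3][CH2:6]N(C)[CH2:1]2)cc1` carry? Its five members are a nitrogen with a methyl group, two methylene carbons C1 and C6 that flank this nitrogen, and the two doubly bonded carbons C7 and C3. C1 is joined to C7, and C6 to C3. C7 bears a benzene ring with an acetyl group in the para position, and C3 bears one hydrogen.

As drawn, from left to right, this step is a loss of dihydrogen from a five-membered ring (a 1,4-elimination across the ring).

Which bonds must change? C1-H1 and H6-C6 break, and H6-H1 forms. C6-C3 and C7-C1 rise to double bonds, and C3-C7 drops to a single bond, which leaves `CC(=O)c1ccc(-c2ccn(C)c2)cc1` and `[H][H]`.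

What should the climb cost? The forecaster reasoned that the two hydrogens would have to lean toward each other over the nitrogen side of the ring. It expected both carbon-hydrogen bonds to stretch substantially before the new bond was worth much. It thought that neither charge separation nor a lone pair could short-circuit the process. The forecaster concluded that the step would be geometrically demanding.

And the balance of the whole step? The forecaster reasoned that aromatic stabilisation of the new ring would push the step forward. It expected the exchange of two strong carbon-hydrogen bonds for one hydrogen-hydrogen bond to be costly. The step should end slightly uphill on the electronic surface, close to thermoneutral.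

How high is the saddle point? What follows is electronic energy at ωB97M-V/def2-TZVP on geometries from B3LYP-D3(BJ)/def2-SVP in the gas phase wherever nothing else is named, with each barrier counted from the reactant at its lowest located minimum. The calculation places it at a barrier of 47.8 kcal/mol in electronic energy above the reactant at its lowest located minimum at ωB97M-V/def2-TZVP//B3LYP-D3(BJ)/def2-SVP in the gas phase. The blind forecast of 47.0 kcal/mol for the barrier in electronic energy above the reactant at its lowest located minimum at ωB97M-V/def2-TZVP//B3LYP-D3(BJ)/def2-SVP in the gas phase lies 0.8 kcal/mol under the calculated value and counts as a hit.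

Where do the products end up? The two sides stand apart by a reaction energy of 5.9 kcal/mol in electronic energy between the separate, relaxed molecules of the two sides at ωB97M-V/def2-TZVP//B3LYP-D3(BJ)/def2-SVP in the gas phase. The blind forecast of 6.0 kcal/mol for the reaction energy in electronic energy between the separate, relaxed molecules of the two sides at ωB97M-V/def2-TZVP//B3LYP-D3(BJ)/def2-SVP in the gas phase lies 0.1 kcal/mol over the calculated value and counts as a hit.

What happens to the barrier as the kind of energy changes? The first correction leaves a barrier of 43.2 kcal/mol in electronic energy with zero-point energy above the reactant at its lowest located minimum at ωB97M-V/def2-TZVP//B3LYP-D3(BJ)/def2-SVP in the gas phase. Thermal terms then bring a barrier of 42.8 kcal/mol in enthalpy above the reactant at its lowest located minimum at ωB97M-V/def2-TZVP//B3LYP-D3(BJ)/def2-SVP in the gas phase. The next quantity is a barrier of 43.8 kcal/mol in free energy (harmonic, 1 atm) above the reactant at its lowest located minimum at ωB97M-V/def2-TZVP//B3LYP-D3(BJ)/def2-SVP in the gas phase. Treating the soft vibrations differently gives a barrier of 43.7 kcal/mol in free energy (low modes after Grimme, 1 atm) above the reactant at its lowest located minimum at ωB97M-V/def2-TZVP//B3LYP-D3(BJ)/def2-SVP in the gas phase.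

A standard state fixes the concentration or pressure at which each dissolved species is counted in a free energy. The harmonic treatment then comes to a barrier of 43.8 kcal/mol in free energy (harmonic, 1 M) above the reactant at its lowest located minimum at ωB97M-V/def2-TZVP//B3LYP-D3(BJ)/def2-SVP in the gas phase. Its counterpart stands at a barrier of 43.7 kcal/mol in free energy (low modes after Grimme, 1 M) above the reactant at its lowest located minimum at ωB97M-V/def2-TZVP//B3LYP-D3(BJ)/def2-SVP in the gas phase.

What do other levels make of the same geometries? The barrier in electronic energy above the reactant at its lowest located minimum in the gas phase, always with the saddle point and the minima on both sides as optimised at B3LYP-D3(BJ)/def2-SVP, comes to 45.6 kcal/mol at B3LYP-D3(BJ)/def2-SVP, 48.4 kcal/mol at B3LYP-D3(BJ)/6-31G(d), 49.0 kcal/mol at M06-2X/6-311+G(d,p), 48.8 kcal/mol at ωB97X-D/def2-SVP and 47.8 kcal/mol at ωB97M-V/def2-TZVP.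

How far does each one stand from the level that supplied the geometries? In electronic energy in the gas phase, the change from B3LYP-D3(BJ)/def2-SVP to B3LYP-D3(BJ)/6-31G(d)//B3LYP-D3(BJ)/def2-SVP raises the barrier, counted from the reactant at its lowest located minimum, by 2.8 kcal/mol. Next, in electronic energy in the gas phase, the change from B3LYP-D3(BJ)/def2-SVP to ωB97X-D/def2-SVP//B3LYP-D3(BJ)/def2-SVP raises the barrier, counted from the reactant at its lowest located minimum, by 3.2 kcal/mol. Finally, in electronic energy in the gas phase, the change from B3LYP-D3(BJ)/def2-SVP to M06-2X/6-311+G(d,p)//B3LYP-D3(BJ)/def2-SVP raises the barrier, counted from the reactant at its lowest located minimum, by 3.4 kcal/mol.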